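Student: I drew this rearrangement of `C[C:2](C)([O:4]O)[C:3](=[O:6])O` to `CC1(C)O[C@]1(O)OO`; how high is its barrier, and how does the answer depend on the level named beside it?

Tutor: Look at the ring of atoms in which the bonds change. At the saddle point the reacting atoms C2, O4, C3 and O6 form a ring of four atoms. With labels, the step is `C[C:2](C)([O:4]O)[C:3](O)=[O:6]>>C[C:2]1(C)[O:6][C@:3]1(O)[O:4]O`. In the reactant, C2 carries two methyl groups, the hydroperoxy group through O4, and the carboxyl carbon C3. O6 is the carbonyl oxygen on C3. Now read the product. The hydroperoxy group stands on C3, so C2-O4 breaks and C3-O4 forms. O6 is joined to C2 as well as to C3, so C2-O6 forms and C3-O6 drops to a single bond. C2, C3 and O6 make up a three-membered ring in the product, and C3 keeps its hydroxy group throughout. The two oxygen atoms trade places, in a sense: one leaves C2 for its neighbour, the other reaches across from that neighbour.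

The saddle point and the minima on both sides of it were optimised at B3LYP-D3(BJ)/def2-SVP. Every other level is a single point on those structures. That leaves two things open. What does going to each of the other levels do to the barrier? And how high is the barrier at each of them?

A convention is needed to begin with: unless something else is named, an energy here is an electronic energy at B3LYP-D3(BJ)/def2-SVP in the gas phase, and a barrier is counted from the minimum at the reactant end of the path.

Take the shifts one level after another, starting with the closest relative by name. For that one, going from B3LYP-D3(BJ)/def2-SVP to B3LYP/def2-SVP//B3LYP-D3(BJ)/def2-SVP, in electronic energy in the gas phase, moves the barrier, counted from the minimum at the reactant end of the path, by 0.2 kcal/mol, which counts as about the same. Next comes a level with another name in both parts: going from B3LYP-D3(BJ)/def2-SVP to M06-2X/def2-TZVP//B3LYP-D3(BJ)/def2-SVP, in electronic energy in the gas phase, raises the barrier, counted from the minimum at the reactant end of the path, by 5.4 kcal/mol. For the remaining one, going from B3LYP-D3(BJ)/def2-SVP to ωB97M-V/def2-TZVP//B3LYP-D3(BJ)/def2-SVP, in electronic energy in the gas phase, raises the barrier, counted from the minimum at the reactant end of the path, by 2.6 kcal/mol.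

Now the barriers themselves, in the same order. For this oxygen exchange across C2 and C3, the barrier in electronic energy above the minimum at the reactant end of the path in the gas phase, always with the saddle point and the minima on both sides as optimised at B3LYP-D3(BJ)/def2-SVP, comes to 67.9 kcal/mol at B3LYP-D3(BJ)/def2-SVP, 67.7 kcal/mol at B3LYP/def2-SVP, 73.3 kcal/mol at M06-2X/def2-TZVP and 70.5 kcal/mol at ωB97M-V/def2-TZVP.

You may also ask where the product lies relative to the reactant. The optimised minima yield a 33.7 kcal/mol reaction energy in electronic energy between the minima at the two ends of the path at B3LYP-D3(BJ)/def2-SVP in the gas phase. The single points of the closest relative come to a 32.5 kcal/mol reaction energy in electronic energy between the minima at the two ends of the path at B3LYP/def2-SVP//B3LYP-D3(BJ)/def2-SVP in the gas phase. Then there is a 29.8 kcal/mol reaction energy in electronic energy between the minima at the two ends of the path at M06-2X/def2-TZVP//B3LYP-D3(BJ)/def2-SVP in the gas phase. The list closes with a 31.2 kcal/mol reaction energy in electronic energy between the minima at the two ends of the path at ωB97M-V/def2-TZVP//B3LYP-D3(BJ)/def2-SVP in the gas phase.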